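`Fc1ccc([C:1](=[CH2:4])[N-:5][N+:8]#[C:7]c2ccccc2)cc1>>Fc1ccc([C:1]2=[N:5][N:8]=[C:7](c3ccccc3)[CH2:4]2)cc1`

`FC(F)[C:1](=[CH2:4])[N-:5][N+:8]#[C:7]c1ccccc1>>FC(F)[C:1]1=[N:5][N:8]=[C:7](c2ccccc2)[CH2:4]1`

Taken from left to right as drawn, the one reaction is a 1,5-electrocyclisation of an N-vinyl nitrile imine and so is the other.

The 4-fluorophenyl member and the difluoromethyl member share one chain of five atoms, C4, C1, N5, N8 and C7, with a phenyl ring on C7. On the left-hand side of each reaction this chain is open. C4 is a terminal methylene carbon, double-bonded to C1, and C1 is singly bonded to N5. N5 carries a formal negative charge and is singly bonded to N8, which carries a formal positive charge and is triply bonded to C7. On the right-hand side, the same five atoms form a five-membered ring in a molecule with no formal charges. The new bond is C7-C4, which joins the two ends of the chain. N5-C1 rises to a double bond and C1-C4 drops to a single bond. The C7-N8 triple bond is gone too, and a double bond stands between these atoms on the right-hand side.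

The one group that is changed is the substituent on C1. In the 4-fluorophenyl member it is a benzene ring, bonded through one ring carbon and bearing fluorine at the para position. In the difluoromethyl member it is a single carbon bearing two fluorines and one hydrogen. On both sides of each reaction the group is bonded directly to C1, an atom whose bonds change. On the right-hand side, C1 is the ring atom between N5 and C4, and C4 is one end of the new bond.

A difference of 1.0 kcal/mol or less is too close to call; above that, the lower reaction energy is the more negative or less positive one; reactants and products keep the structures optimised at B3LYP-D3(BJ)/def2-SVP, where their harmonic frequencies are computed as well; a reaction energy is, for both members, the difference between the reactant and the product, each at its lowest located minimum, left-hand side subtracted from right-hand side; the reaction energies compared come from the single level B3LYP-D3(BJ)/def2-SVP, for the gas phase; the conditions behind a free energy are an ideal gas at 1 atm for each molecule, and 298.15 K.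

In electronic energy, -42.4 kcal/mol is computed as the reaction energy of the 4-fluorophenyl member, -38.7 kcal/mol as that of the difluoromethyl member; the difference comes to 3.7 kcal/mol, and the lower value belongs to the 4-fluorophenyl member.

The reaction energies in free energy are -38.4 kcal/mol (the 4-fluorophenyl member) and -35.1 kcal/mol (the difluoromethyl member): a difference of 3.3 kcal/mol, and the 4-fluorophenyl member lies lower.

The difluoromethyl member's reaction energy less the 4-fluorophenyl member's equals the energy of an exchange on paper, in which the difluoromethyl member's reaction runs forwards and the 4-fluorophenyl member's backwards.

From electronic energy to free energy, +4.0 kcal/mol is the shift of the 4-fluorophenyl member's reaction energy and +3.6 kcal/mol that of the difluoromethyl member's; the difference reads +3.7 kcal/mol in electronic energy and +3.3 kcal/mol in free energy and so changes by 0.4 kcal/mol.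

The count for this class covers 86 pairs built from 59 reactions: this change of the kind of energy shifts a reaction energy by 3.6 kcal/mol and the difference within a pair by 0.3 kcal/mol, median sizes; in eight pairs out of ten the difference changes by at most 0.7 kcal/mol; ranking is possible in electronic energy for 54 pairs: in free energy the ranking comes out the same in 49, opposite in none, too close to call in 5; that count includes this pair.

For a pair of the class that was not counted, no correction is applied: the difference in electronic energy is taken over in free energy, and eight times out of ten that misses by 0.7 kcal/mol or less; the ranking is kept in 49 of 54 ranked pairs; single reaction energies are shifted at least twice as much, 3.6 kcal/mol against 0.3 kcal/mol in the median; the counts compare one setting with the other and give no verdict on the harmonic treatment.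

In this pair the difference changes by 0.4 kcal/mol, within the rule's 0.7 kcal/mol; and the 4-fluorophenyl member keeps the lower reaction energy from electronic energy to free energy.

How often such an estimate holds was counted on some computed cases of the class; for further cases it may hold less often.

B3LYP-D3(BJ)/def2-SVP puts the electronic reaction energies too high: on the same geometries ωB97M-V/def2-TZVP gives -52.7 kcal/mol for the 4-fluorophenyl member and -50.5 kcal/mol for the difluoromethyl member.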